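`C/[N+:7]([O-:4])=[CH:2]/c1ccc(F)cc1.CS[C:1]#[C:3]C`

How far does one group on C1 move the barrier of this ring closure?

I draw the methylthio member with its labels: `C/[N+:7]([O-:4])=[CH:2]/c1ccc(F)cc1.CS[C:1]#[C:3]C>>CS[C:1]1=[C:3](C)[O:4][N:7](C)[C@@H:2]1c1ccc(F)cc1`. Now the trifluoromethyl member: `C/[N+:7]([O-:4])=[CH:2]/c1ccc(F)cc1.C[C:3]#[C:1]C(F)(F)F>>C[N:7]1[O:4][C:3](C)=[C:1](C(F)(F)F)[C@H:2]1c1ccc(F)cc1`. The partner `C/[N+:7]([O-:4])=[CH:2]/c1ccc(F)cc1` is common to both. In it, N7 carries the positive formal charge and O4 the negative one. C2 is double-bonded to N7 and carries the fluorophenyl ring. The other partner has a triple bond between C1 and C3, with a methyl group on C3.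

Two bonds form: C2-C1 and O4-C3. I read the product ring off the drawing. It holds five atoms: C1, C3, O4, N7 and C2.

Now the change. One member has a methylthio group on C1, the other a trifluoromethyl group. Nothing else differs. C1 is an atom that gains a bond. C2-C1 closes there. The change sits directly on a reacting atom. C3 is its neighbour and takes the other new bond, O4-C3.

That leaves me with open questions. What does the group do to the barrier? How long is C2-C1 in each member, and how far has it come? What about O4-C3, one atom away from the group? Where does each member end up?

I start with the barrier. Energies are given in electronic energy at ωB97M-V/def2-TZVP//B3LYP-D3(BJ)/def2-SVP in the gas phase and a barrier is counted from the separated molecules, unless something else is named. From the trifluoromethyl member to the methylthio member the barrier in electronic energy above the separated molecules at ωB97M-V/def2-TZVP//B3LYP-D3(BJ)/def2-SVP in the gas phase goes up by 2.9 kcal/mol, from 9.9 kcal/mol to 12.8 kcal/mol.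

I move on to the transition state of each member. I need a measure of bond progress. By bond order is meant the Wiberg bond order in the IAO basis, at B3LYP-D3(BJ)/def2-SVP. The bond at the changed carbon is C2-C1. I take it now, then O4-C3. The two members are about the same in the C2-C1 distance, the O4-C3 distance, the share of its change in bond order that C2-C1 has made and the share of its change in bond order that O4-C3 has made, all at the transition state.

Where do these transition states sit on the path? The transition state is early in both members.

Which new bond has come further in the trifluoromethyl member? At the transition state of the trifluoromethyl member, O4-C3 and C2-C1 are about equally far along.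

I go to the end of the step, with the ring closed in both members. The reaction energy in electronic energy between the separate, relaxed molecules of the two sides at ωB97M-V/def2-TZVP//B3LYP-D3(BJ)/def2-SVP in the gas phase for the methylthio member, -50.3 kcal/mol, is higher than that for the trifluoromethyl member, -53.1 kcal/mol.

One question remains. How far does the effect hang on the level of theory? The barrier in electronic energy above the separated molecules at B3LYP-D3(BJ)/def2-SVP in the gas phase for the trifluoromethyl member, 5.7 kcal/mol, is lower than that for the methylthio member, 8.6 kcal/mol.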